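`C[C@@:4]1(c2ccccn2)[CH:6]=[CH:1][O:3]1`

Note to self: start with the substituents. C4 carries a methyl group and a pyridyl group, with the pyridine ring joined through the carbon right next to its nitrogen. With O3 and C6 as its other two neighbours, C4 is a stereocentre that bears no hydrogen. All the substitution sits there. C6 and C1 each hold one hydrogen, and O3 has no substituent at all.

The reactant is `C[C@@]1(c2ccccn2)C=CO1`. Its small ring has four atoms, one oxygen and three carbons, and holds one double bond. The pyridine ring is the second ring in the molecule, with six atoms, and it is joined to the small ring by a single bond.

With labels the reactant reads `C[C@@:4]1(c2ccccn2)[CH:6]=[CH:1][O:3]1`. Going round the small ring: O3 is bonded to C4, C4 to C6, C6 to C1 by the double bond, and C1 back to O3. The oxygen therefore links the substituted carbon to one of the two alkene carbons.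

The whole change as drawn is `C[C@@:4]1(c2ccccn2)[CH:6]=[CH:1][O:3]1>>C/[C:4](c1ccccn1)=[CH:6]/[CH:1]=[O:3]`. O3-C4 breaks, O3-C1 rises to a double bond, C6-C4 rises to a double bond, and C1-C6 drops to a single bond.

The product is `C/[C:4](=[CH:6]/[CH:1]=[O:3])c1ccccn1`, an open-chain unsaturated aldehyde. O3 is now the carbonyl oxygen on C1, and C1 keeps its hydrogen. C6 keeps its hydrogen too and stands between C1 and C4. The methyl group and the pyridyl group both stay on C4, which is now an alkene carbon and a stereocentre no more. Across the C6-C4 double bond, as drawn, the methyl group is trans to C1 and the pyridyl group is on the side of C1. The pyridine ring comes through the reaction as it went in.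

For this reaction's class there is a card, counted over 30 reactions that we computed ourselves; as drawn, each is a four-electron ring opening of a 2H-oxete, and each has a path that joins its two ends; all of them have an aryl or hetaryl group as their varied group. At ωB97M-V/def2-TZVP//B3LYP-D3(BJ)/def2-SVP in the gas phase, all energies are electronic; a barrier counts from the minimum at the reactant end of the path. The card's barriers have a median of 29.4 kcal/mol; eight of ten lie between 26.4 kcal/mol and 31.3 kcal/mol. The card's test on itself: each member is left out in turn and given the median of the others; the mean absolute error is 1.8 kcal/mol, and 53% of the estimates lie within two kcal/mol. Left out in its turn, this reaction is given 29.5 kcal/mol. The calculation gives a barrier of 26.8 kcal/mol. This barrier lies inside the span in which eight of ten of the card's barriers lie. At 2.7 kcal/mol too high, the estimate's miss is larger than the card's mean error of 1.8 kcal/mol. At the saddle point, for O3-C4 eight of ten of the card's reactions have 2.04 Å to 2.08 Å, the card estimates 2.06 Å, and the calculation gives 2.08 Å. By how far its bonds have changed, this is a central transition state.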